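Which way round does this azide add to this alkyne, and how high is the barrier each way?

Let us begin with the drawings. The azide is `Fc1ccc([N:6]=[N+:2]=[N-:7])cc1`. Its chain of three nitrogens runs N6, N2, N7. N6 carries the aryl ring, which has a fluorine opposite the azide group. N2 sits in the middle, and N7 stands at the end with no substituent. The alkyne is `FC(F)(F)OC[C:4]#[CH:9]`. Its two triple-bonded carbons are unlike: C9 carries a hydrogen, and C4 carries a methylene group that leads on to the trifluoromethoxy group. Each partner has one end with a substituent and one end without, so two orientations exist.

Both orientations close the same kind of ring. Each product has a five-membered ring of three nitrogens and two carbons. Two bonds form on either path, and what differs is the pairing. On the substituted carbon at substituted nitrogen path, drawn as `Fc1ccc([N:6]=[N+:2]=[N-:7])cc1.FC(F)(F)OC[C:4]#[CH:9]>>Fc1ccc(-[n:6]2[n:2][n:7][cH:9][c:4]2COC(F)(F)F)cc1`, N6-C4 forms and N7-C9 forms. That puts the aryl ring and the methylene group on neighbouring ring atoms. On the substituted carbon at terminal nitrogen path, drawn as `Fc1ccc([N:6]=[N+:2]=[N-:7])cc1.FC(F)(F)OC[C:4]#[CH:9]>>Fc1ccc(-[n:6]2[n:2][n:7][c:4](COC(F)(F)F)[cH:9]2)cc1`, N6-C9 forms and N7-C4 forms. There the aryl ring and the methylene group end up on ring atoms with C9 between them. I will call these the first path and the second path.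

What might one guess from these drawings alone? The forecaster mistook N7 for the nucleophilic end of the azide and N6 for the electrophilic end, when in an azide the substituted nitrogen is the nucleophilic end and the terminal nitrogen the electrophilic one. The forecaster thought that the trifluoromethoxymethyl group would pull electrons from C4 and would leave C4 the more electrophilic alkyne carbon. The forecaster reasoned that N7 should then pair with C4. The forecaster argued that the first path would force the substituent on C4 toward the aryl ring on N6. The forecaster expected that the second path would have the lower barrier.

The setting, unless another is named: electronic energy, ωB97M-V/def2-TZVP//B3LYP-D3(BJ)/def2-SVP, the gas phase, with a barrier measured from the separated molecules. The blind forecast that the substituted carbon at terminal nitrogen path would have the lower barrier does not hold: the barrier in electronic energy above the separated molecules at ωB97M-V/def2-TZVP//B3LYP-D3(BJ)/def2-SVP in the gas phase on the substituted carbon at substituted nitrogen path, 17.9 kcal/mol, and that on the substituted carbon at terminal nitrogen path, 17.7 kcal/mol, are about the same.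

Now look at the forming bonds themselves. Start with the first path: N7-C9 at the transition state of the substituted carbon at substituted nitrogen path, 2.08 Å, is shorter than N6-C4, 2.26 Å. Turn to the second path: N6-C9 at the transition state of the substituted carbon at terminal nitrogen path, 2.18 Å, and N7-C4, 2.19 Å, are about the same.

Next comes the gap between the two barriers. The barrier in electronic energy above the separated molecules at ωB97M-V/def2-TZVP//B3LYP-D3(BJ)/def2-SVP in the gas phase of the substituted carbon at terminal nitrogen path and that of the substituted carbon at substituted nitrogen path lie 0.2 kcal/mol apart, which counts as about the same. The substituted carbon at terminal nitrogen path and the substituted carbon at substituted nitrogen path lie too close to name a winner.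

Then come the products. The reaction energy in electronic energy between the separate, relaxed molecules of the two sides at ωB97M-V/def2-TZVP//B3LYP-D3(BJ)/def2-SVP in the gas phase on the substituted carbon at substituted nitrogen path, -74.3 kcal/mol, and that on the substituted carbon at terminal nitrogen path, -74.4 kcal/mol, are about the same.

What can we say about the two saddle points themselves? One definition comes first: charges are IAO charges and bond orders are Wiberg bond orders in the IAO basis, at B3LYP-D3(BJ)/def2-SVP. The transition state is early in both paths. Back at the second path, N6-C9 and N7-C4 are about equally far along at the transition state of the substituted carbon at terminal nitrogen path.

Now the charges, atom by atom. At N7 the comparison runs directly: the charge on N7 at the transition state of the substituted carbon at substituted nitrogen path, -0.14 e, and that at the transition state of the substituted carbon at terminal nitrogen path, -0.15 e, are about the same. N6 has -0.19 e on N6 at the transition state of the substituted carbon at substituted nitrogen path and -0.17 e on N6 at the transition state of the substituted carbon at terminal nitrogen path. The alkyne carbons of the first path carry -0.04 e on C4 at the transition state of the substituted carbon at substituted nitrogen path and -0.19 e on C9. Those of the second path carry -0.06 e on C4 at the transition state of the substituted carbon at terminal nitrogen path and -0.17 e on C9.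

One more pair of barriers remains to be read. The barrier in electronic energy above the separated molecules at B3LYP-D3(BJ)/def2-SVP in the gas phase on the substituted carbon at substituted nitrogen path, 11.4 kcal/mol, and that on the substituted carbon at terminal nitrogen path, 12.1 kcal/mol, are about the same.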